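Three bonds have to change in `C[Si](C)(C)OC[C:4]#[CH:1].C1CO[BH:3]O1>>C[Si](C)(C)OC[C:4](=[CH2:1])[B:3]1OCCO1`: C4-B3 forms, C1-H3 forms, B3-H3 breaks. The step drawn here, read from left to right, is a hydroboration of an alkyne by a free monomeric borane, boron and hydrogen adding to one side over four centres. I read the drawing now. B3 sits in a five-membered ring with two oxygens and two carbons, and that ring stands unchanged on the right. On the left B3 carries H3. H3 goes to the terminal carbon C1. B3 goes to the inner carbon C4, the one that bears the methylene group with the silyl ether oxygen. So C1 ends up as a methylene end with two hydrogens. C4-C1 is drawn triple on the left and double on the right. That settles the atoms.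

Now the energies. I take the saddle point and the minima on both sides as optimised at B3LYP-D3(BJ)/def2-SVP. Every other level here is a single point on those structures. How high is the barrier at the geometry's own level? How much energy does the whole step release? And how far does each number differ from level to level? What follows is electronic energy at B3LYP-D3(BJ)/def2-SVP in the gas phase, with each barrier counted from the separated molecules, wherever nothing else is named. The calculation gives a 27.2 kcal/mol barrier in electronic energy above the separated molecules at B3LYP-D3(BJ)/def2-SVP in the gas phase. Between the two sides lies a -56.5 kcal/mol reaction energy in electronic energy between the separate, relaxed molecules of the two sides at B3LYP-D3(BJ)/def2-SVP in the gas phase. That is my reference, and I hold on to it.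

Next I take one functional with three basis sets, beginning with ωB97X-D/def2-SVP. What is the barrier there? I read a 25.6 kcal/mol barrier in electronic energy above the separated molecules at ωB97X-D/def2-SVP//B3LYP-D3(BJ)/def2-SVP in the gas phase. Beside it stands a -57.8 kcal/mol reaction energy in electronic energy between the separate, relaxed molecules of the two sides at ωB97X-D/def2-SVP//B3LYP-D3(BJ)/def2-SVP in the gas phase. Set against B3LYP-D3(BJ)/def2-SVP, ωB97X-D/def2-SVP//B3LYP-D3(BJ)/def2-SVP lowers the barrier, counted from the separated molecules, by 1.6 kcal/mol; both barriers are in electronic energy in the gas phase.

Same functional, next basis set: ωB97X-D/def2-TZVP. What is the barrier now? I get a 31.5 kcal/mol barrier in electronic energy above the separated molecules at ωB97X-D/def2-TZVP//B3LYP-D3(BJ)/def2-SVP in the gas phase. The whole step comes to a -52.4 kcal/mol reaction energy in electronic energy between the separate, relaxed molecules of the two sides at ωB97X-D/def2-TZVP//B3LYP-D3(BJ)/def2-SVP in the gas phase. Set against B3LYP-D3(BJ)/def2-SVP, ωB97X-D/def2-TZVP//B3LYP-D3(BJ)/def2-SVP raises the barrier, counted from the separated molecules, by 4.3 kcal/mol; both barriers are in electronic energy in the gas phase.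

The third basis set gives ωB97X-D/6-311+G(d,p). I note a 30.4 kcal/mol barrier in electronic energy above the separated molecules at ωB97X-D/6-311+G(d,p)//B3LYP-D3(BJ)/def2-SVP in the gas phase. For the two sides I note a -53.3 kcal/mol reaction energy in electronic energy between the separate, relaxed molecules of the two sides at ωB97X-D/6-311+G(d,p)//B3LYP-D3(BJ)/def2-SVP in the gas phase. Set against B3LYP-D3(BJ)/def2-SVP, ωB97X-D/6-311+G(d,p)//B3LYP-D3(BJ)/def2-SVP raises the barrier, counted from the separated molecules, by 3.2 kcal/mol; both barriers are in electronic energy in the gas phase.

One functional remains, and I go to M06-2X/def2-TZVP. What does the saddle point cost there? The answer is a 32.0 kcal/mol barrier in electronic energy above the separated molecules at M06-2X/def2-TZVP//B3LYP-D3(BJ)/def2-SVP in the gas phase. The two sides are separated by a -49.8 kcal/mol reaction energy in electronic energy between the separate, relaxed molecules of the two sides at M06-2X/def2-TZVP//B3LYP-D3(BJ)/def2-SVP in the gas phase. Set against B3LYP-D3(BJ)/def2-SVP, M06-2X/def2-TZVP//B3LYP-D3(BJ)/def2-SVP raises the barrier, counted from the separated molecules, by 4.8 kcal/mol; both barriers are in electronic energy in the gas phase.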